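Read as drawn, the furan `CO[c:1]1[cH:6][cH:7][cH:8]o1` carries a methoxy group on C1, one of the two ring carbons next to the ring oxygen; the other, C8, bears only a hydrogen, as do C6 and C7. Its partner `[CH2:2]=[C:9](C)C=O` has an unsubstituted methylene end, C2, and an inner alkene carbon, C9, which holds both a methyl group and the aldehyde group. In the product `CO[C@@:1]12[CH:6]=[CH:7][C@@H:8](O1)[C@@:9](C)(C=O)[CH2:2]2` the methoxy-bearing C1 is joined to the methylene carbon and C8 to the quaternary C9, so an oxygen-bridged bicycle results. Two bonds form, C1-C2 and C8-C9. C1-C6 drops to a single bond, C7-C8 drops to a single bond, C2-C9 drops to a single bond, and C6-C7 rises to a double bond.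

At the saddle point the reacting atoms make up a ring of six atoms, in the exo arrangement and with the aldehyde partner s-cis. The saddle point and the minima on both sides of it were optimised at B3LYP-D3(BJ)/def2-SVP in the gas phase; every other level discussed below is a single point on those structures. Two questions are open. How high is the barrier, and what does the cycloadduct return in energy? And how does each answer depend on the level chosen?

On conventions: unless something else is named, an energy here is an electronic energy at B3LYP-D3(BJ)/def2-SVP in the gas phase, and a barrier is counted from the separated molecules. For the geometry's own level the calculation finds a barrier in electronic energy above the separated molecules at B3LYP-D3(BJ)/def2-SVP in the gas phase that comes to 15.6 kcal/mol. The matching balance between the two sides is a -9.3 kcal/mol reaction energy in electronic energy between the separate, relaxed molecules of the two sides at B3LYP-D3(BJ)/def2-SVP in the gas phase.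

The basis set is taken up next, with the same method name kept. Here the result is a barrier in electronic energy above the separated molecules at B3LYP-D3(BJ)/def2-TZVP//B3LYP-D3(BJ)/def2-SVP in the gas phase that comes to 20.2 kcal/mol, and set against B3LYP-D3(BJ)/def2-SVP, B3LYP-D3(BJ)/def2-TZVP//B3LYP-D3(BJ)/def2-SVP raises the barrier, counted from the separated molecules, by 4.6 kcal/mol, both in electronic energy in the gas phase. The product side comes with a -3.9 kcal/mol reaction energy in electronic energy between the separate, relaxed molecules of the two sides at B3LYP-D3(BJ)/def2-TZVP//B3LYP-D3(BJ)/def2-SVP in the gas phase.

Next in line stands the level that keeps the basis set of the optimisation. It yields a barrier in electronic energy above the separated molecules at PBE0-D3(BJ)/def2-SVP//B3LYP-D3(BJ)/def2-SVP in the gas phase that comes to 12.1 kcal/mol; set against B3LYP-D3(BJ)/def2-SVP, PBE0-D3(BJ)/def2-SVP//B3LYP-D3(BJ)/def2-SVP lowers the barrier, counted from the separated molecules, by 3.5 kcal/mol, both in electronic energy in the gas phase. Its account of the two sides is a -18.1 kcal/mol reaction energy in electronic energy between the separate, relaxed molecules of the two sides at PBE0-D3(BJ)/def2-SVP//B3LYP-D3(BJ)/def2-SVP in the gas phase.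

The remaining two levels differ from the geometry's own in both respects. One of them returns a barrier in electronic energy above the separated molecules at M06-2X/6-31G(d)//B3LYP-D3(BJ)/def2-SVP in the gas phase that comes to 16.0 kcal/mol, and set against B3LYP-D3(BJ)/def2-SVP, M06-2X/6-31G(d)//B3LYP-D3(BJ)/def2-SVP moves the barrier, counted from the separated molecules, by 0.4 kcal/mol, which counts as about the same, both in electronic energy in the gas phase. For the reaction as a whole it has a -16.3 kcal/mol reaction energy in electronic energy between the separate, relaxed molecules of the two sides at M06-2X/6-31G(d)//B3LYP-D3(BJ)/def2-SVP in the gas phase. The other assigns the saddle point a barrier in electronic energy above the separated molecules at ωB97X-D/6-311+G(d,p)//B3LYP-D3(BJ)/def2-SVP in the gas phase that comes to 20.3 kcal/mol; set against B3LYP-D3(BJ)/def2-SVP, ωB97X-D/6-311+G(d,p)//B3LYP-D3(BJ)/def2-SVP raises the barrier, counted from the separated molecules, by 4.7 kcal/mol, both in electronic energy in the gas phase. What this one case shows is a set of five values for one step, each tied to its level, and the series closes with a -13.7 kcal/mol reaction energy in electronic energy between the separate, relaxed molecules of the two sides at ωB97X-D/6-311+G(d,p)//B3LYP-D3(BJ)/def2-SVP in the gas phase.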